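Look first at what sits on the reacting atoms. In the diene `[CH2:9]=[CH:6][C:8](=[CH2:4])OC` a methoxy group stands on C8, an inner carbon, while C4 and C9 are plain methylene ends and C6 carries one hydrogen. In the partner `N#C/[CH:5]=[CH:3]/C#N` each of C5 and C3 bears a cyano group, and the two cyano groups stand trans across the double bond. What must happen to reach `CO[C:8]1=[CH:6][CH2:9][C@@H:5](C#N)[C@H:3](C#N)[CH2:4]1`? C9-C5 forms and C4-C3 forms. C6-C8 rises to a double bond. C9-C6, C8-C4 and C5-C3 each drop to a single bond. The reacting atoms form a ring of six at the saddle point.

How high should the climb be? The forecaster reasoned that the methoxy group pushes up the filled frontier orbital of the diene, and that the two cyano groups pull down the empty orbital of the partner. It reasoned that the two molecules are thus well paired, so the barrier should lie under that of the unsubstituted parent pair. For the reaction energy the forecaster argued that two pi bonds are traded for two sigma bonds, which should release a good deal of energy. It thought that the cyano groups give up some conjugation, while the methoxy group would stay conjugated with the remaining double bond.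

Now you need a convention: unless something else is named, an energy here is an electronic energy at ωB97M-V/def2-TZVP on geometries from B3LYP-D3(BJ)/def2-SVP in the gas phase, and a barrier is counted from the separated molecules. For this saddle point the calculation finds a barrier in electronic energy above the separated molecules at ωB97M-V/def2-TZVP//B3LYP-D3(BJ)/def2-SVP in the gas phase that comes to 16.8 kcal/mol. On the height, the blind forecast of 16.0 kcal/mol for the barrier in electronic energy above the separated molecules at ωB97M-V/def2-TZVP//B3LYP-D3(BJ)/def2-SVP in the gas phase was 0.8 kcal/mol too low, which counts as a hit. The blind forecast of -36.0 kcal/mol for the reaction energy in electronic energy between the separate, relaxed molecules of the two sides at ωB97M-V/def2-TZVP//B3LYP-D3(BJ)/def2-SVP in the gas phase was 13.8 kcal/mol too high.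

Is that one number the barrier? It is one of several. Zero-point energy is the vibrational energy that a molecule keeps even in its ground vibrational state. With it included you get a barrier in electronic energy with zero-point energy above the separated molecules at ωB97M-V/def2-TZVP//B3LYP-D3(BJ)/def2-SVP in the gas phase that comes to 18.6 kcal/mol. The next kind is a barrier in enthalpy above the separated molecules at ωB97M-V/def2-TZVP//B3LYP-D3(BJ)/def2-SVP in the gas phase that comes to 17.7 kcal/mol. Then comes a barrier in free energy (harmonic, 1 atm) above the separated molecules at ωB97M-V/def2-TZVP//B3LYP-D3(BJ)/def2-SVP in the gas phase that comes to 31.4 kcal/mol. Treat the low modes differently and you read a barrier in free energy (low modes after Grimme, 1 atm) above the separated molecules at ωB97M-V/def2-TZVP//B3LYP-D3(BJ)/def2-SVP in the gas phase that comes to 31.9 kcal/mol. Change the standard state as well and the same saddle point has a barrier in free energy (low modes after Grimme, 1 M) above the separated molecules at ωB97M-V/def2-TZVP//B3LYP-D3(BJ)/def2-SVP in the gas phase that comes to 30.0 kcal/mol.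

What do other levels say on the same geometries? Side by side, keeping the structures of the saddle point and of the minima on both sides as B3LYP-D3(BJ)/def2-SVP gave them, the barrier in electronic energy above the separated molecules in the gas phase is 10.2 kcal/mol at B3LYP-D3(BJ)/def2-SVP, 19.9 kcal/mol at B3LYP/6-31G(d), 14.4 kcal/mol at M06-2X/6-311+G(d,p), 10.5 kcal/mol at PBE0-D3(BJ)/def2-TZVP and 16.8 kcal/mol at ωB97M-V/def2-TZVP. Against the geometry's own level, in electronic energy in the gas phase, the change from B3LYP-D3(BJ)/def2-SVP to B3LYP/6-31G(d)//B3LYP-D3(BJ)/def2-SVP raises the barrier, counted from the separated molecules, by 9.7 kcal/mol. Likewise, in electronic energy in the gas phase, the change from B3LYP-D3(BJ)/def2-SVP to M06-2X/6-311+G(d,p)//B3LYP-D3(BJ)/def2-SVP raises the barrier, counted from the separated molecules, by 4.1 kcal/mol. For the third, in electronic energy in the gas phase, the change from B3LYP-D3(BJ)/def2-SVP to PBE0-D3(BJ)/def2-TZVP//B3LYP-D3(BJ)/def2-SVP moves the barrier, counted from the separated molecules, by 0.3 kcal/mol, which counts as about the same.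

And a medium around the molecules? For acetonitrile, going from the gas phase to the SMD (solvation model based on density) continuum model of acetonitrile at B3LYP-D3(BJ)/def2-SVP, in electronic energy, moves the barrier, counted from the separated molecules, by 0.2 kcal/mol, which counts as about the same. For toluene, going from the gas phase to the SMD (solvation model based on density) continuum model of toluene at B3LYP-D3(BJ)/def2-SVP, in electronic energy, moves the barrier, counted from the separated molecules, by 0.2 kcal/mol, which counts as about the same.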